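The forecaster thought of a four-centre addition in which the acid hands over its acyl group. To keep the atoms straight, the reaction as drawn is `N=[C:1]=[CH2:3].C[C:5](=O)[OH:9]>>[H]/N=[C:1](\[OH:9])[CH2:3][C:5](C)=O`. The two reactants are `[CH2:3]=[C:1]=N` and `C[C:5](=O)[OH:9]`, and the single product is `[H]/N=[C:1](\[OH:9])[CH2:3][C:5](C)=O`. Reading the drawings side by side, C3-C5 forms, C1-O9 forms, and C5-O9 breaks. O9 carries its hydrogen in the reactant and in the product alike, and the nitrogen on C1 does the same. The four reacting atoms C1, C3, C5 and O9 make up a ring at the saddle point.

The forecaster reasoned that the central cumulene carbon would take the oxygen lone pair of the acid, while the methylene carbon would reach for the carbonyl carbon. It reasoned that this polarity should help both new bonds. The forecaster argued that a ring of only four atoms should cost energy, and that cutting a strong carbon-oxygen single bond should add to the cost. It thought that the methyl group would give no help, and that no conjugating group would steady the developing charges. A barrier that such polarity cannot bring down to an easy one was what it expected.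

On geometry, the forecaster judged the carbon-oxygen contact to be the more polar and the more easily made of the two new bonds. It expected that contact to be tight at the saddle point, and it expected the new carbon-carbon bond to be the longer one. The forecaster pictured bond making and bond breaking as roughly balanced, so it expected a central transition state.

Now the calculated geometry of the four-membered ring. The calculation gives lengths of 1.72 Å for C3-C5 and 2.13 Å for C1-O9 and 1.66 Å for C5-O9 at the transition state. Lengths of different kinds of bond are awkward to set against each other, and bond orders help here; by bond order is meant the Wiberg bond order in the IAO basis, by charge the IAO charge, at B3LYP-D3(BJ)/def2-SVP on the data set's geometries. For the two new bonds, the bond order of C1-O9 at the transition state, 0.22, is smaller than that of C3-C5, 0.68. The breaking bond shows a bond order of 0.60 for C5-O9 at the transition state, and the former cumulene bond shows a bond order of 1.19 for C3-C1. On how far each new bond has come: C3-C5 has made 71% of its change in bond order, and C1-O9 has made 21% of its change in bond order. For the bond that breaks, C5-O9 has made 45% of its change in bond order. Over the whole set, on average the three forming and breaking bonds stand at 46% of their change in bond order. The calculation also gives a synchronicity of 0.72 at the transition state.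

The charges around the ring are the next thing a bench chemist asks about. The calculation puts a charge of -0.38 e on C3 at the transition state and a charge of 0.46 e on C5. On the other side of the ring it finds a charge of 0.41 e on C1 and a charge of -0.64 e on O9.

With the geometry in hand, the question is how high the saddle point stands. A word on conventions: unless something else is named, an energy here is an electronic energy at B3LYP-D3/TZVP in the gas phase, and a barrier is counted from the separate reactants, each as the data set optimised it on its own. The saddle point and the energies, at B3LYP-D3/TZVP, come from the RGD1 data set, which assigned the saddle point to this reaction with a trained classifier and reports no path followed from it at a DFT level; ours, on the data set's geometries, are the bond orders and charges, at B3LYP-D3(BJ)/def2-SVP. For the forward direction the calculation gives a 40.1 kcal/mol barrier in electronic energy at B3LYP-D3/TZVP in the gas phase (above the separate reactants, each as the data set optimised it on its own). For the balance of the two sides it gives a reaction energy of -22.7 kcal/mol in electronic energy at B3LYP-D3/TZVP in the gas phase (between the molecules of the two sides, each as the data set optimised it on its own). The way back has a reverse barrier of 62.8 kcal/mol in electronic energy at B3LYP-D3/TZVP in the gas phase (above the product as the data set optimised it on its own).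

That leaves the verdicts, item by item. On the barrier: the blind forecast of 38.0 kcal/mol for the barrier in electronic energy at B3LYP-D3/TZVP in the gas phase (above the separate reactants, each as the data set optimised it on its own) came out 2.1 kcal/mol too low. On the carbon-carbon distance: the blind forecast of 2.25 Å for C3-C5 at the transition state came out 0.53 Å too long. On the carbon-oxygen distance: the forecast of 1.95 Å for C1-O9 came out 0.18 Å too short. On the character of the saddle point: the blind forecast that the transition state would be central holds: the transition state is central.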